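`C[CH2:6][OH:1].COC[C:7](c1ccc(Br)cc1)=[O:4]`

C7, the carbonyl carbon of each ketone, carries a methoxymethyl group in both `COCC(=O)c1ccc(Br)cc1` and `CCCC(=O)COC`. Its second group is the one changed: a 4-bromophenyl ring in one member and a propyl chain in the other. The partner in both is ethanol, `C[CH2:6][OH:1]`, whose C6 bears a methyl group, O1 and H6. The 4-bromophenyl member is drawn as `C[CH2:6][OH:1].COC[C:7](c1ccc(Br)cc1)=[O:4]>>C[CH:6]=[O:1].COC[C@H:7](c1ccc(Br)cc1)[OH:4]`. H6-C6 and O1-H1 break, while H6-C7 and H1-O4 form; C6-O1 rises to a double bond and C7-O4 drops to a single bond. Ethanol ends as `C[CH:6]=[O:1]` and the ketone as the alcohol `COC[C@@H:7]([OH:4])c1ccc(Br)cc1`. The changed group thus sits directly on C7, an atom that gains a bond, and C7 is itself bonded to O4, which gains H1.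

The forecaster reasoned that the propyl chain would do nothing to hold the charge developing at the transition state. It reasoned that the aryl ring would spread that charge through its pi system, and it expected the bromine to make C7 more electrophilic. The forecaster judged that this help at the transition state would outweigh the conjugation of the ring with the starting ketone. The forecaster concluded that the 4-bromophenyl member would have the lower barrier, and it judged how wide the gap would be.

For the energies that come next, unless the sentence names something else, read every energy as electronic energy at ωB97M-V/def2-TZVP on geometries from B3LYP-D3(BJ)/def2-SVP in the gas phase and every barrier as measured from the separated molecules. Now the direction of the effect on the barrier. The blind forecast that the 4-bromophenyl member would have the lower barrier does not hold: the barrier in electronic energy above the separated molecules at ωB97M-V/def2-TZVP//B3LYP-D3(BJ)/def2-SVP in the gas phase for the 4-bromophenyl member, 29.7 kcal/mol, is higher than that for the propyl member, 27.8 kcal/mol. On its size, the blind forecast of 2.5 kcal/mol for the gap by which the 4-bromophenyl member would lie below the other, both barriers taken in electronic energy above the separated molecules at ωB97M-V/def2-TZVP//B3LYP-D3(BJ)/def2-SVP in the gas phase, came out 4.4 kcal/mol too large. Stated from one member to the other, the barrier in electronic energy above the separated molecules at ωB97M-V/def2-TZVP//B3LYP-D3(BJ)/def2-SVP in the gas phase of the propyl member lies 1.9 kcal/mol below that of the 4-bromophenyl member.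

The two transition states are the next question. By bond order is meant the Wiberg bond order in the IAO basis, by charge the IAO charge, at B3LYP-D3(BJ)/def2-SVP. The transition state is central in both members. The varied group stands on C7. The next bonds to ask about are H6-C7 and H6-C6, those of the hydrogen passing between the two carbons. The two members are about the same in the share of its change in bond order that H6-C7 has made, the share of its change in bond order that H6-C6 has made, the charge on H6, the charge on C6, the charge on O1, the charge on H1 and the charge on O4, all at the transition state. At the transition state of the 4-bromophenyl member, H6-C6 and H6-C7 are about equally far along.

H1 is the other hydrogen in motion, passing from O1 to O4. H1-O4 has made 55% of its change in bond order at the transition state of the 4-bromophenyl member, and O1-H1 has made 55% of its change in bond order. H1-O4 and O1-H1 are about equally far along at the transition state of the 4-bromophenyl member. Turning to the propyl member, H1-O4 has made 50% of its change in bond order at the transition state of the propyl member, and O1-H1 has made 49% of its change in bond order. H6-C7, H1-O4, H6-C6 and O1-H1 are about equally far along at the transition state of the propyl member. The bond O1-H1 can be set across the pair: the share of its change in bond order that O1-H1 has made at the transition state of the 4-bromophenyl member, 55%, is larger than that at the transition state of the propyl member, 49%.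

At C7, the atom carrying the change, there remains the charge: the charge on C7 at the transition state of the propyl member, 0.27 e, is more positive than that at the transition state of the 4-bromophenyl member, 0.24 e. Where the step ends is a matter of the energies of the two sides: the reaction energy in electronic energy between the separate, relaxed molecules of the two sides at ωB97M-V/def2-TZVP//B3LYP-D3(BJ)/def2-SVP in the gas phase for the 4-bromophenyl member, -0.3 kcal/mol, and that for the propyl member, 0.6 kcal/mol, are about the same. A second pair of barriers stands beside the first: the barrier in electronic energy above the separated molecules at B3LYP-D3(BJ)/def2-SVP in the gas phase for the 4-bromophenyl member, 21.6 kcal/mol, is higher than that for the propyl member, 18.9 kcal/mol.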